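Student: How high is the barrier for this ring to lose its nitrogen, and how far does that number depend on the calculation behind it?

Tutor: Let us start with what is drawn, the groups on and next to the atoms that react: `c1ccc([C@@H:8]2[C:5](C3CC3)=[CH:7][CH2:3][N:1]=[N:4]2)cc1>>c1ccc(/[CH:8]=[C:5](/C2CC2)[CH:7]=[CH2:3])cc1.[N:4]#[N:1]`. The step drawn here, read from left to right, is a retro-Diels-Alder loss of dinitrogen from a 3,6-dihydropyridazine to a diene. The reactant is a six-membered ring of four carbons and two nitrogens. C8 carries a phenyl group and one hydrogen, is a stereocentre and is bonded to N4. C3 is a methylene carbon with two hydrogens and is bonded to N1. Next to C8 stands C5, which carries a cyclopropyl group. C5 is joined by the ring's carbon-carbon double bond to C7, which carries one hydrogen and is bonded to C3. N1 and N4 are joined to each other by a double bond and carry no other group.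

Now compare the two sides of the arrow. Two bonds break: C8-N4 and C3-N1. N1-N4 rises to a triple bond, and those two atoms depart as dinitrogen. In the carbon chain, C5-C7 drops to a single bond, while C8-C5 and C7-C3 each rise to a double bond. The new organic product is an open-chain diene: C8 now bears its phenyl group and one hydrogen on a double bond and is no longer a stereocentre, and C3 is a terminal methylene carbon. As drawn, the phenyl group lies trans to the cyclopropyl group across C8-C5. The phenyl ring and the three-membered ring of the cyclopropyl group are drawn unchanged on both sides.

Barriers from the reactant at its lowest located minimum, in electronic energy, in the gas phase, on geometries optimised at B3LYP-D3(BJ)/def2-SVP. 10.7 kcal/mol at B3LYP-D3(BJ)/def2-SVP, 9.1 kcal/mol at B3LYP-D3(BJ)/def2-TZVP: this step's barrier moves by -1.6 kcal/mol between the two. Its class, 326 steps computed alike, has a median of -1.7 kcal/mol for that change, with eight of ten from -2.0 kcal/mol to -1.2 kcal/mol: this step lies inside that span. A next step of this class computed alike: its barrier at B3LYP-D3(BJ)/def2-SVP plus the class's median, give or take 0.5 kcal/mol, is what to expect at B3LYP-D3(BJ)/def2-TZVP: it held in eight of ten or more of these steps. On this step itself 10.7 kcal/mol with the median added gives 9.0 kcal/mol, 0.1 kcal/mol from the 9.1 kcal/mol at B3LYP-D3(BJ)/def2-TZVP: within that allowance.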